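Start with what sits on the reacting atoms. In the six-membered ring of `OC[c:8]1[n:5][n:2][cH:1][n:11][n:7]1`, C8 carries a hydroxymethyl group and C1 carries a hydrogen, and the other four ring positions are nitrogens: N5 and N7 flank C8, while N2 and N11 flank C1. In `[CH:9]#[C:3]OC`, C3 carries a methoxy group through its oxygen, and C9 is the terminal carbon with its hydrogen. Here is the step as drawn: `OC[c:8]1[n:5][n:2][cH:1][n:11][n:7]1.CO[C:3]#[CH:9]>>CO[C:3]1=[CH:9][C@H:1]2[N:2]=[N:5][C@:8]1(CO)[N:7]=[N:11]2`. The step drawn here, read from left to right, is a Diels-Alder reaction of an azine with an alkyne.

What must change? Two bonds form, C1-C9 and C8-C3, so the ring carbons C1 and C8 end up joined through C9 and C3. N5-N2 and N7-N11 gain double-bond character, the four ring C-N bonds become single, and C3-C9 drops from a triple to a double bond.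

What would one expect from the structures alone? The forecaster reasoned that the four ring nitrogens would pull density out of C1 and C8. It expected the methoxy group to concentrate nucleophilic character on C9. C1 was thought to be the more open and more electrophilic ring carbon. The forecaster concluded that C1-C9 should be the leading bond and that C8-C3 should close later. It expected a single transition state with no intermediate, and it reasoned that the path should run in one stage. The forecaster argued that the electronic mismatch of the partners should keep the barrier down. It expected a strongly exothermic step to have an early transition state, with both forming bonds still long.

Now walk along the path. Unless the sentence names something else, read every energy as electronic energy at B3LYP-D3(BJ)/def2-SVP in the gas phase and every barrier as measured from the complex of the two partners. By bond order is meant the Wiberg bond order in the IAO basis. Keep your eye on C8-C3 and C1-C9: once 2% of the stretch of the path in which the bonds change lies behind, the electronic energy at B3LYP-D3(BJ)/def2-SVP in the gas phase has come to 7.6 kcal/mol above the complex of the two partners; C8-C3 measures 2.85 Å (bond order 0.04), C1-C9 measures 2.47 Å (0.08).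

Where does the transition state lie? The transition state is reached at 34% of the stretch of the path in which the bonds change. Look again at C8-C3 and C1-C9 there: once 34% of the stretch of the path in which the bonds change lies behind, the electronic energy at B3LYP-D3(BJ)/def2-SVP in the gas phase has come to 16.7 kcal/mol above the complex of the two partners; C8-C3 measures 2.56 Å (bond order 0.16), C1-C9 measures 1.98 Å (0.44).

How far along are the forming bonds at that saddle point? The blind forecast that the transition state would be early holds: the two forming bonds have made 29% of their change in bond order at the transition state, on average: by that measure (under 40% early, over 60% late) it is early; where it lies on the way, in per cent of the stretch, is another measure.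

Do the two bonds change together or one after the other? The blind forecast that C1-C9 would change before C8-C3 along the path holds: along the path C8-C3 lags behind C1-C9. Bond by bond, C1-C9 has made half of its change by 39% of the stretch of the path in which the bonds change, and C8-C3 has made half of its change by 67% of that stretch. On the shape of the whole path, the blind forecast that the path would run in one stage holds: along the path the bonds change in one stage.

How high is the climb? The calculation gives a barrier that comes to 21.5 kcal/mol above the complex of the two partners, in electronic energy at ωB97M-V/def2-TZVP//B3LYP-D3(BJ)/def2-SVP in the gas phase. Right beside it, the optimised path shows a barrier that comes to 16.7 kcal/mol above the complex of the two partners, in electronic energy at B3LYP-D3(BJ)/def2-SVP in the gas phase. The blind forecast of 14.0 kcal/mol for the barrier in electronic energy above the complex of the two partners at B3LYP-D3(BJ)/def2-SVP in the gas phase was 2.7 kcal/mol too low.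

Finally, the path goes on beyond the point at 34% of the stretch of the path in which the bonds change: the energy there is still 53.8 kcal/mol above the minimum at the product end of the path. The step comes out with a reaction energy of -37.1 kcal/mol between the minima at the two ends of the path, in electronic energy at B3LYP-D3(BJ)/def2-SVP in the gas phase.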